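Look first at what sits on the reacting atoms in `CC(C)C[C:4]([N:9](C)[CH2:6][CH:2]=[CH2:7])=[CH2:5]`. N9 carries a methyl group, the allyl group through C6, and the vinyl carbon C4. C4 also bears an isobutyl group and is doubly bonded to the methylene C5. C7 is the free methylene end of the allyl group. What has to happen to reach `CC(C)C/[C:4](=[N:9]\C)[CH2:5][CH2:7][CH:2]=[CH2:6]`? C5-C7 forms and N9-C6 breaks. C4-N9 rises to a double bond, and so does C6-C2. C5-C4 drops to a single bond, and so does C2-C7. The reacting atoms form a ring of six atoms at the transition state, a chair.

How high would you put the climb from the drawings alone? The forecaster reasoned that a neutral molecule of this kind would rearrange only on strong heating, since the lone pair on nitrogen must partly leave conjugation. It thought that nothing charged would help. The forecaster expected the lone pair to weaken the breaking bond and to stabilise the growing imine, so the barrier should lie a bit below that of an all-carbon analogue. For the reaction energy, the forecaster argued that the exchange of bonds should release energy, and it thought the isobutyl group would make the imine carbon more stable.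

Now to the energies, and you need the convention: what follows is electronic energy at ωB97M-V/def2-TZVP on geometries from B3LYP-D3(BJ)/def2-SVP in the gas phase wherever nothing else is named, with each barrier counted from the reactant at its lowest located minimum. For this chair saddle point the calculation finds a barrier in electronic energy above the reactant at its lowest located minimum at ωB97M-V/def2-TZVP//B3LYP-D3(BJ)/def2-SVP in the gas phase that comes to 40.9 kcal/mol. On the height of the climb, the blind forecast of 29.0 kcal/mol for the barrier in electronic energy above the reactant at its lowest located minimum at ωB97M-V/def2-TZVP//B3LYP-D3(BJ)/def2-SVP in the gas phase was 11.9 kcal/mol too low. What lies on the other side? The imine comes with a reaction energy of -7.6 kcal/mol in electronic energy between the separate, relaxed molecules of the two sides at ωB97M-V/def2-TZVP//B3LYP-D3(BJ)/def2-SVP in the gas phase. The blind forecast of -14.0 kcal/mol for the reaction energy in electronic energy between the separate, relaxed molecules of the two sides at ωB97M-V/def2-TZVP//B3LYP-D3(BJ)/def2-SVP in the gas phase was 6.4 kcal/mol too low.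

From where else can you count? Starting at the other zero, you get a barrier in electronic energy above the minimum at the reactant end of the path at ωB97M-V/def2-TZVP//B3LYP-D3(BJ)/def2-SVP in the gas phase that comes to 40.4 kcal/mol. And what do other levels say on the same structures? Side by side, on the geometries optimised at B3LYP-D3(BJ)/def2-SVP, the saddle point's and those of the minima on both sides, the barrier in electronic energy above the reactant at its lowest located minimum in the gas phase comes to 36.8 kcal/mol at B3LYP-D3(BJ)/def2-SVP, 38.7 kcal/mol at M06-2X/6-31G(d), 40.2 kcal/mol at M06-2X/def2-TZVP, 41.5 kcal/mol at ωB97X-D/def2-TZVP and 40.9 kcal/mol at ωB97M-V/def2-TZVP. Against the geometry's own level, in electronic energy in the gas phase, the change from B3LYP-D3(BJ)/def2-SVP to M06-2X/6-31G(d)//B3LYP-D3(BJ)/def2-SVP raises the barrier, counted from the reactant at its lowest located minimum, by 2.0 kcal/mol. With the same functional, in electronic energy in the gas phase, the change from B3LYP-D3(BJ)/def2-SVP to M06-2X/def2-TZVP//B3LYP-D3(BJ)/def2-SVP raises the barrier, counted from the reactant at its lowest located minimum, by 3.4 kcal/mol. Finally, in electronic energy in the gas phase, the change from B3LYP-D3(BJ)/def2-SVP to ωB97X-D/def2-TZVP//B3LYP-D3(BJ)/def2-SVP raises the barrier, counted from the reactant at its lowest located minimum, by 4.8 kcal/mol.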